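Two bonds change in `C=[C:9](C)/[N+:5](=N\O)[O-:3]>>C=[C:9](C)[O:3]/[N:5]=N/O`: C9-O3 forms and C9-N5 breaks. What can be read off the drawing before any energy is asked for? On the left, C9 carries a methyl group and a methylene end, and it is bonded to N5. N5 bears the formal positive charge and O3 the formal negative one, while N5 has a double bond to the second nitrogen, which holds the hydroxyl group. On the right, C9 is bonded to O3, O3 is bonded to N5, and the formal charges are gone. The carbon group has moved from N5 to its neighbour O3, and those two atoms stay bonded on both sides.

A careful reader asks next where any number for this shift comes from. The saddle point and the minima on both sides were optimised at B3LYP-D3(BJ)/def2-SVP. Every other level here is a single point on those structures. What has to be known, then? Which way does each other level shift the barrier, by how much, and how high is the barrier under each name?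

One convention comes ahead of the numbers: energies are given in electronic energy at B3LYP-D3(BJ)/def2-SVP in the gas phase, unless something else is named, and a barrier is counted from the minimum at the reactant end of the path.

Take M06-2X/def2-TZVP to begin with: what does that level do to the barrier? Going from B3LYP-D3(BJ)/def2-SVP to M06-2X/def2-TZVP//B3LYP-D3(BJ)/def2-SVP, in electronic energy in the gas phase, lowers the barrier, counted from the minimum at the reactant end of the path, by 1.7 kcal/mol. And ωB97M-V/def2-TZVP, applied to the same structures? Going from B3LYP-D3(BJ)/def2-SVP to ωB97M-V/def2-TZVP//B3LYP-D3(BJ)/def2-SVP, in electronic energy in the gas phase, lowers the barrier, counted from the minimum at the reactant end of the path, by 2.1 kcal/mol.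

A shift alone leaves the sceptic without the quantity itself. How high does the saddle point stand under each level? Keeping the structures of the saddle point and of the minima on both sides as B3LYP-D3(BJ)/def2-SVP gave them, the barrier in electronic energy above the minimum at the reactant end of the path in the gas phase is 49.6 kcal/mol at B3LYP-D3(BJ)/def2-SVP, 47.9 kcal/mol at M06-2X/def2-TZVP and 47.5 kcal/mol at ωB97M-V/def2-TZVP.

One question remains open: what separates the minima at the two ends of the path, the one with C9 on N5 and the one with C9 on O3? The calculation gives a reaction energy of -14.4 kcal/mol in electronic energy between the minima at the two ends of the path at B3LYP-D3(BJ)/def2-SVP in the gas phase. The first single point brings a reaction energy of -18.8 kcal/mol in electronic energy between the minima at the two ends of the path at M06-2X/def2-TZVP//B3LYP-D3(BJ)/def2-SVP in the gas phase. The second single point brings a reaction energy of -18.0 kcal/mol in electronic energy between the minima at the two ends of the path at ωB97M-V/def2-TZVP//B3LYP-D3(BJ)/def2-SVP in the gas phase.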